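`C[C:6]1(C)[CH:1]=[CH:3][C:2](c2ccc(C#N)cc2)=[CH:5][S:7]1`

Two methyl groups sit on C6, the saturated ring carbon that is bonded to S7. On the other side of the sulfur stands C5, a ring carbon with one hydrogen, and next to it C2 carries a benzene ring with a cyano group at the para position. S7, C5, C2, C3, C1 and C6 make up the ring, which holds two double bonds, C1-C3 and C2-C5. The step as drawn is `C[C:6]1(C)[CH:1]=[CH:3][C:2](c2ccc(C#N)cc2)=[CH:5][S:7]1>>C[C:6](C)=[CH:1]/[CH:3]=[C:2](/c1ccc(C#N)cc1)[CH:5]=[S:7]`. The step drawn here, read from left to right, is a six-electron ring opening of a 2H-thiopyran, in which the bond from sulfur to the saturated ring carbon breaks, to an open-chain thiocarbonyl compound with a cis middle double bond.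

Reading the drawing across the arrow, S7-C6 breaks. C6-C1 rises to a double bond, C3-C2 rises to a double bond and S7-C5 rises to a double bond. C1-C3 drops to a single bond and C2-C5 drops to a single bond.

From these structures one would expect the open chain to lie above the ring, since a carbon-sulfur double bond should be weak next to a carbon-carbon double bond. The forecaster reasoned that the transition state should therefore look like the open chain and sit late. It thought that the ring bond would be stretched there and the new double bonds largely formed. The forecaster pictured one concerted motion through a single saddle, with no intermediate. For the height, the forecaster reasoned that the cost of the thiocarbonyl end should raise the barrier of a six-electron opening, and that the two methyl groups should give only a weak push.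

Now the calculation. The level is B3LYP-D3(BJ)/def2-SVP in the gas phase and the energies are given in electronic energy, unless something else is named; a barrier is counted from the minimum at the reactant end of the path. Bond orders are Wiberg bond orders in the IAO basis and charges are IAO charges.

The bond to watch is S7-C6. 25% into the stretch of the path in which the bonds change, the electronic energy at B3LYP-D3(BJ)/def2-SVP in the gas phase stands at 14.2 kcal/mol above the minimum at the reactant end of the path; S7-C6 is 2.22 Å long (bond order 0.77).

Where does the transition state lie? The transition state comes at 73% of the stretch of the path in which the bonds change. On the position of that saddle point, the blind forecast that the transition state would be late holds: judged by how far the bond change has come at the transition state, 78% (under 40% early, over 60% late), the transition state is late; the per cent of the stretch says where it lies on the way, which is another measure.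

How high is that saddle point? The calculation shows a barrier of 31.8 kcal/mol in electronic energy above the minimum at the reactant end of the path at ωB97M-V/def2-TZVP//B3LYP-D3(BJ)/def2-SVP in the gas phase. Beside it stands a barrier of 23.9 kcal/mol in electronic energy above the minimum at the reactant end of the path at B3LYP-D3(BJ)/def2-SVP in the gas phase. The blind forecast of 31.0 kcal/mol for the barrier in electronic energy above the minimum at the reactant end of the path at B3LYP-D3(BJ)/def2-SVP in the gas phase came out 7.1 kcal/mol too high.

Back to S7-C6. 99% into the stretch of the path in which the bonds change, the electronic energy at B3LYP-D3(BJ)/def2-SVP in the gas phase stands at 22.8 kcal/mol above the minimum at the reactant end of the path; S7-C6 is 2.92 Å long (bond order 0.09). At 99% of that stretch the path is not yet at its end: the energy there lies 2.6 kcal/mol above the minimum at the product end of the path. For the whole step, the calculation gives a reaction energy of 20.2 kcal/mol in electronic energy between the minima at the two ends of the path at B3LYP-D3(BJ)/def2-SVP in the gas phase. The blind forecast that the path would run in one stage holds: the path has a single stage.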